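Notes to self on this fork. Both paths start from the same two molecules, `COC[C:1](COC)=[S+:4][O-:2]` and `C[C:7]#[CH:6]`. In the sulfur partner, C1 carries two methoxymethyl groups and a double bond to S4; S4 has the formal plus charge, and O2, bonded to S4, has the formal minus charge. In the alkyne, C7 carries a methyl group, C6 carries a hydrogen, and a triple bond joins the two carbons. C1 and O2 are the two ends that take up the alkyne, and S4 stays bonded to both of them. Each product is a five-membered ring holding C1, S4, O2 and both alkyne carbons. On either path C1-S4 drops to a single bond, and the carbon-carbon triple bond is drawn as a double bond in the product.

The fork is a matter of which alkyne carbon goes to which end. One way is drawn as `COC[C:1](COC)=[S+:4][O-:2].C[C:7]#[CH:6]>>COC[C:1]1(COC)[S:4][O:2][CH:6]=[C:7]1C`. Here C1-C7 and O2-C6 form, and the methyl-bearing carbon ends up bonded to C1. The product is `COCC1(COC)SOC=C1C`. The other way is drawn as `COC[C:1](COC)=[S+:4][O-:2].C[C:7]#[CH:6]>>COC[C:1]1(COC)[S:4][O:2][C:7](C)=[CH:6]1`. Now C1-C6 and O2-C7 form, and the methyl-bearing carbon ends up bonded to O2. The product is `COCC1(COC)C=C(C)OS1`.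

Open points, then. What do the new bonds look like at each transition state? How high is each barrier? And where do the charges on the reacting atoms differ between the two transition states?

Both transition states have a ring of five reacting atoms. For what comes next, by bond order is meant the Wiberg bond order in the IAO basis, by charge the IAO charge, at B3LYP-D3(BJ)/def2-SVP. The saddle point on the way to the ring with C1 joined to C7 has C1-C7 at 2.29 Å and O2-C6 at 2.09 Å at the transition state of the substituted carbon at carbon path. C1-C7 and O2-C6 are about equally far along at the transition state of the substituted carbon at carbon path. The rival saddle point, with C1 meeting C6, has C1-C6 at 2.14 Å and O2-C7 at 2.29 Å at the transition state of the substituted carbon at oxygen path. As for the position along the two paths, the transition state is early in both paths.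

Now the energies. Energies are given in electronic energy at ωB97M-V/def2-TZVP//B3LYP-D3(BJ)/def2-SVP in the gas phase, unless something else is named, and a barrier is counted from the separated molecules. The calculation finds that from the substituted carbon at carbon path to the substituted carbon at oxygen path the barrier in electronic energy above the separated molecules at ωB97M-V/def2-TZVP//B3LYP-D3(BJ)/def2-SVP in the gas phase goes down by 3.7 kcal/mol, from 23.4 kcal/mol to 19.7 kcal/mol. With both numbers in place, the substituted carbon at oxygen path is favoured over the substituted carbon at carbon path, of the paths computed. The geometry's own functional is worth reading beside this: the barrier in electronic energy above the separated molecules at B3LYP-D3(BJ)/def2-SVP in the gas phase on the substituted carbon at oxygen path, 9.3 kcal/mol, is lower than that on the substituted carbon at carbon path, 12.6 kcal/mol. At the product end of the two reactions, the reaction energy in electronic energy between the separate, relaxed molecules of the two sides at ωB97M-V/def2-TZVP//B3LYP-D3(BJ)/def2-SVP in the gas phase on the substituted carbon at carbon path, -51.9 kcal/mol, is higher than that on the substituted carbon at oxygen path, -55.7 kcal/mol.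

Next, the charges at the two saddle points, atom by atom. Start at C1, where the charge on C1 at the transition state of the substituted carbon at carbon path, -0.16 e, and that at the transition state of the substituted carbon at oxygen path, -0.15 e, are about the same. The alkyne carbons on the path joining C1 to C7 carry a charge of -0.08 e on C7 at the transition state of the substituted carbon at carbon path and a charge of -0.13 e on C6. Those same two carbons on the path joining C1 to C6 carry a charge of -0.27 e on C6 at the transition state of the substituted carbon at oxygen path and a charge of 0.07 e on C7. At the oxygen, the charge on O2 at the transition state of the substituted carbon at carbon path, -0.69 e, is more positive than that at the transition state of the substituted carbon at oxygen path, -0.74 e.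

Does the charge on O2 at the transition state go along with the barrier in this pair?

In this pair the lower barrier in electronic energy above the separated molecules at ωB97M-V/def2-TZVP//B3LYP-D3(BJ)/def2-SVP in the gas phase goes with the more negative charge on O2 at the transition state.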